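Start with the two starting materials as drawn, `C[N+:4](C)(C)[N-:5][C:7](=[O:3])[c:1]1ccccn1` and `Cc1cc[c:1]([C:7](=[O:3])[N-:5][N+:4](C)(C)C)cc1`. In each, the carbonyl carbon C7 carries O3 and N5, and N5 is tied to N4, which holds three methyl groups. N5 has the formal negative charge and N4 the formal positive one. The one thing changed is the ring on C7, attached through its carbon C1. In the 2-pyridyl member the ring nitrogen stands directly next to C1, and in the 4-methylphenyl member the methyl group stands across the ring from C1.

Here is the step for the 2-pyridyl member: `C[N+:4](C)(C)[N-:5][C:7](=[O:3])[c:1]1ccccn1>>C[N:4](C)C.c1cc[c:1]([N:5]=[C:7]=[O:3])nc1`. C1-N5 forms, while C1-C7 and N5-N4 break. Trimethylamine leaves and an isocyanate remains. The varied group therefore sits right on a reacting atom, with C1 changing partners from C7 to N5.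

The forecaster reasoned that the ring would carry electron density to N5 as N5 turned electron-poor. The 4-methylphenyl ring should bear positive character at C1 well. The 2-pyridyl ring should be a reluctant partner, since its ring nitrogen would pull density away from C1. The forecaster expected the 4-methylphenyl member to have the lower barrier, and it guessed a gap between the two members.

Unless something else is named, an energy here is an electronic energy at ωB97M-V/def2-TZVP on geometries from B3LYP-D3(BJ)/def2-SVP in the gas phase, and a barrier is counted from the minimum at the reactant end of the path. On the ordering of the two members, the blind forecast that the 4-methylphenyl member would have the lower barrier does not hold: the barrier in electronic energy above the minimum at the reactant end of the path at ωB97M-V/def2-TZVP//B3LYP-D3(BJ)/def2-SVP in the gas phase for the 4-methylphenyl member, 37.9 kcal/mol, is higher than that for the 2-pyridyl member, 34.9 kcal/mol. As for the size of the gap, the blind forecast of 2.5 kcal/mol for the gap by which the 4-methylphenyl member would lie below the other, both barriers taken in electronic energy above the minimum at the reactant end of the path at ωB97M-V/def2-TZVP//B3LYP-D3(BJ)/def2-SVP in the gas phase, came out 5.5 kcal/mol too large. In the calculation, the barrier in electronic energy above the minimum at the reactant end of the path at ωB97M-V/def2-TZVP//B3LYP-D3(BJ)/def2-SVP in the gas phase of the 2-pyridyl member lies 3.0 kcal/mol below that of the 4-methylphenyl member.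

Now for the transition states, starting with the bonds at C1 and then the one to the leaving amine. Bond orders are Wiberg bond orders in the IAO basis, at B3LYP-D3(BJ)/def2-SVP. Around C1 and N5 the optimised structure has C1-N5 at 1.91 Å and C1-C7 at 1.67 Å and N5-N4 at 2.15 Å at the transition state of the 2-pyridyl member. With the methyl-bearing ring, the same three bonds come to C1-N5 at 1.89 Å and C1-C7 at 1.64 Å and N5-N4 at 2.18 Å at the transition state of the 4-methylphenyl member. The two members are about the same in the C1-N5 distance, the mean share of their change in bond order that the three forming and breaking bonds have made and the synchronicity, all at the transition state. The transition state is central in both members.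

Within the 2-pyridyl member, at the transition state of the 2-pyridyl member, C1-N5 is less advanced than N5-N4, and at the transition state of the 2-pyridyl member, N5-N4 is further along than C1-C7. The methyl-bearing ring gives this pair of facts: at the transition state of the 4-methylphenyl member, C1-N5 is less advanced than N5-N4, and N5-N4 is further along than C1-C7 at the transition state of the 4-methylphenyl member.

Next, where the step ends: the reaction energy in electronic energy between the minima at the two ends of the path at ωB97M-V/def2-TZVP//B3LYP-D3(BJ)/def2-SVP in the gas phase for the 2-pyridyl member, -30.4 kcal/mol, is lower than that for the 4-methylphenyl member, -22.7 kcal/mol.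

One more pair of barriers remains for comparison. The 2-pyridyl member has a barrier for the 2-pyridyl member of 30.9 kcal/mol in electronic energy above the minimum at the reactant end of the path at B3LYP-D3(BJ)/def2-SVP in the gas phase. The 4-methylphenyl member has a barrier for the 4-methylphenyl member of 34.2 kcal/mol in electronic energy above the minimum at the reactant end of the path at B3LYP-D3(BJ)/def2-SVP in the gas phase.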